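`C[C:1](C)(/[CH:9]=[CH:7]/C(=O)C(F)(F)F)[O:5][C:4](C(F)(F)F)=[NH:6]`

The forecaster thought first of C1, a tertiary carbon bearing O5. Here is the step as drawn: `C[C:1](C)(/[CH:9]=[CH:7]/C(=O)C(F)(F)F)[O:5][C:4](C(F)(F)F)=[NH:6]>>C[C:1](C)=[CH:9][C@H:7](C(=O)C(F)(F)F)[NH:6][C:4](C(F)(F)F)=[O:5]`. The step drawn here, read from left to right, is a [3,3]-sigmatropic rearrangement of an allylic imidate to an amide (the Overman type).

Read off the drawing, N6-C7 forms and O5-C1 breaks. C9-C7 drops to a single bond and C1-C9 rises to a double bond. On the other side, C4-O5 rises to a double bond and N6-C4 drops to a single bond. The atoms N6, C4, O5, C1, C9 and C7 make up the reacting ring of six atoms. Two methyl groups stand on C1, a trifluoromethyl group stands on C4, and a trifluoroacetyl group stands on C7.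

The forecaster reasoned that O5-C1 would be weak and that C1 could tolerate positive charge. Such a bond should favor a loose transition state and should bring the barrier down. The trifluoromethyl group was thought to push the same way by stabilizing negative charge on the imidate fragment. Against this, the trifluoroacetyl group should raise the barrier, since attack at that electron-poor carbon would break its conjugation with the alkene. The forecaster judged that the first two pulls would outweigh the third by a small margin. Both partial bonds were expected to be long and of similar length. O5-C1 should be slightly shorter than N6-C7. The transition state should sit roughly midway along the path.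

Now the calculation. Energies are given in electronic energy at PBE0-D3(BJ)/def2-SVP//B3LYP-D3(BJ)/def2-SVP in the gas phase and a barrier is counted from the minimum at the reactant end of the path, unless something else is named. The climb from the imidate comes out as a barrier of 32.5 kcal/mol at PBE0-D3(BJ)/def2-SVP//B3LYP-D3(BJ)/def2-SVP in the gas phase, in electronic energy, above the minimum at the reactant end of the path. The blind forecast of 27.0 kcal/mol for the barrier in electronic energy above the minimum at the reactant end of the path at PBE0-D3(BJ)/def2-SVP//B3LYP-D3(BJ)/def2-SVP in the gas phase turned out 5.5 kcal/mol too low. For the whole step, the calculation has a -14.5 kcal/mol reaction energy at PBE0-D3(BJ)/def2-SVP//B3LYP-D3(BJ)/def2-SVP in the gas phase, in electronic energy, between the minima at the two ends of the path.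

Next comes the saddle point itself, marked by a single imaginary frequency of 292i cm-1. Its six ring atoms lie in a chair. O5-C1 starts at an O5-C1 distance of 1.46 Å at the reactant end of the path and stands at an O5-C1 distance of 2.15 Å at the transition state. The forecast of 2.15 Å for O5-C1 turned out exactly right, which counts as a hit. For N6-C7 the path closes on an N6-C7 distance of 1.46 Å at the product end of the path, and the saddle point has an N6-C7 distance of 2.28 Å at the transition state. The forecast of 2.22 Å for N6-C7 turned out 0.06 Å too short, which counts as a hit.

How far have the bonds come at that point? The bond orders are of Wiberg's kind, in the IAO basis and the charges are IAO charges, at B3LYP-D3(BJ)/def2-SVP. The optimised structure has N6-C7 with a bond order of 0.25 at the transition state and O5-C1 with a bond order of 0.24. Around the rest of the ring stand C4-O5 with a bond order of 1.45, N6-C4 with a bond order of 1.51 and C1-C9 with a bond order of 1.35, and the list closes with C9-C7 with a bond order of 1.50. N6-C7 has made 25% of its change in bond order, and O5-C1 has made 73% of its change in bond order. O5-C1 is further along than N6-C7 at the transition state. As for the sequence, along the path O5-C1 changes before N6-C7. The path has a single stage, with a synchronicity of 0.51 at the transition state. The two forming and breaking bonds have made 49% of their change in bond order on average at the transition state. The blind forecast that the transition state would be central holds: the transition state is central.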